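What is certain before any energy is in hand? The drawing: `C/[CH:8]=[CH:7]/[CH:2]=[CH:9]/CO.O=C1OC[CH:3]=[CH:5]1>>C[C@H:8]1[CH:7]=[CH:2][C@@H:9](CO)[C@H:5]2C(=O)OC[C@@H:3]12`. In the open-chain partner, C8 carries a methyl group and C9 a hydroxymethyl group, while C7 and C2 stand between them and bear hydrogen alone. In the five-membered ring of the other partner, C5 stands next to the carbonyl carbon, and C3 next to the ring methylene that is bonded to the ring oxygen. C8-C3 forms and C9-C5 forms, so a new six-membered ring closes through C8, C7, C2, C9, C5 and C3. C7-C2 rises to a double bond. C8-C7 drops to a single bond, C2-C9 drops to a single bond and C3-C5 drops to a single bond. The step drawn here, read from left to right, is a Diels-Alder reaction. The transition state in the calculation is endo.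

All of that says what changes and gives no height. How high is the barrier, counted from where, at which level of theory, and where does the step end? A height needs its terms fixed first: unless something else is named, an energy here is an electronic energy at ωB97M-V/def2-TZVP on geometries from B3LYP-D3(BJ)/def2-SVP in the gas phase and a barrier is counted from the separated molecules. On those terms the step faces a barrier that comes to 13.5 kcal/mol in electronic energy above the separated molecules at ωB97M-V/def2-TZVP//B3LYP-D3(BJ)/def2-SVP in the gas phase.

What does the count look like from another starting point? The two partners also form a complex, the minimum at the reactant end of the path. The same saddle point carries a barrier that comes to 21.2 kcal/mol in electronic energy above the complex of the two partners at ωB97M-V/def2-TZVP//B3LYP-D3(BJ)/def2-SVP in the gas phase. How far apart do the two starting points lie at the level used for the geometries? Counted from the complex of the two partners the barrier in electronic energy at B3LYP-D3(BJ)/def2-SVP in the gas phase is 11.3 kcal/mol higher than counted from the separated molecules. Keep basis-set superposition in mind: with a double-zeta basis, partners that sit close use each other's basis functions, so the complex and the saddle point both come out a few kcal/mol too low relative to the separated molecules.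

A sceptic asks next about the method. What happens to the count from the separated molecules when the structures stay put and the level of theory changes? In the calculation, level after level on the same structures (the saddle point and the minima on both sides, from B3LYP-D3(BJ)/def2-SVP), the barrier in electronic energy above the separated molecules in the gas phase reads 5.0 kcal/mol at B3LYP-D3(BJ)/def2-SVP, 5.1 kcal/mol at B3LYP-D3(BJ)/6-31G(d), 10.5 kcal/mol at M06-2X/6-311+G(d,p) and 13.5 kcal/mol at ωB97M-V/def2-TZVP. What is each shift against the level of the geometries? From B3LYP-D3(BJ)/def2-SVP to B3LYP-D3(BJ)/6-31G(d)//B3LYP-D3(BJ)/def2-SVP the barrier, counted from the separated molecules, moves by 0.1 kcal/mol: the two values count as about the same; both barriers are in electronic energy in the gas phase. From B3LYP-D3(BJ)/def2-SVP to M06-2X/6-311+G(d,p)//B3LYP-D3(BJ)/def2-SVP the barrier, counted from the separated molecules, rises by 5.5 kcal/mol; both barriers are in electronic energy in the gas phase.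

One question remains: where does the step lead? The step ends with a reaction energy that comes to -35.0 kcal/mol in electronic energy between the minima at the two ends of the path at ωB97M-V/def2-TZVP//B3LYP-D3(BJ)/def2-SVP in the gas phase. The geometry's own level gives a reaction energy that comes to -31.0 kcal/mol in electronic energy between the minima at the two ends of the path at B3LYP-D3(BJ)/def2-SVP in the gas phase.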